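Bonds to account for in `COC(=O)[C:9]1=[CH:7][C@H:11]2[O:8][C:5](=O)[C@@H:4]1[C:10](C)=[CH:6]2>>COC(=O)[c:9]1[cH:7][cH:11][cH:6][c:10](C)[cH:4]1.O=[C:5]=[O:8]`: C4-C5 and C11-O8 break, and the drawing has none that forms. As drawn, from left to right, this step is a retro-Diels-Alder loss of carbon dioxide from the bicyclic adduct of a 2-pyrone and an alkyne. The reactant `COC(=O)[C:9]1=[CH:7][C@@H:11]2[CH:6]=[C:10](C)[C@H:4]1[C:5](=O)[O:8]2` is a bicycle with C4 and C11 as bridgeheads, each bearing one hydrogen, and three two-atom bridges join them. In one bridge, C9 and C7 are doubly bonded, with the methyl ester group on C9, next to C4. In another, C10 and C6 are doubly bonded, with a methyl group on C10, also next to C4. The third bridge is the lactone link: C5, a carbonyl carbon bonded to C4, and O8, the ring oxygen bonded to C11. The two breaking bonds are the ones that tie this third bridge to the bridgeheads. The bridge leaves as `O=[C:5]=[O:8]`, in which O8-C5 rises to a double bond. The remaining six carbons make up the new benzene ring of `COC(=O)[c:9]1[cH:7][cH:11][cH:6][c:10](C)[cH:4]1`, where C4 and C11 are ring carbons bearing their hydrogens and the ester and methyl groups stand meta to each other across C4. Barriers from the reactant at its lowest located minimum, in electronic energy, in the gas phase, on geometries optimised at B3LYP-D3(BJ)/def2-SVP. -0.6 kcal/mol: by so much this step's barrier moves from M06-2X/def2-TZVP, 20.2 kcal/mol, to ωB97M-V/def2-TZVP, 19.6 kcal/mol. That move has a median of -0.4 kcal/mol in its class (357 steps computed alike) and runs from -0.7 kcal/mol to -0.1 kcal/mol in eight of ten: this step lies inside that span. The barrier at ωB97M-V/def2-TZVP of a next step computed alike is estimated by its barrier at M06-2X/def2-TZVP with the class's median added, give or take 0.3 kcal/mol: in the class itself that held for eight of ten or more of the steps. Left as it stands, this step's 20.2 kcal/mol at M06-2X/def2-TZVP lies 0.6 kcal/mol from its barrier at ωB97M-V/def2-TZVP; the class's median added gives a sum of 19.8 kcal/mol, 0.2 kcal/mol away: within the allowance. This step belongs to the 357 steps counted.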